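How high is the climb when the substrate meets the methyl acrylate? The step as drawn: `c1(c(ccc(c1)Cl)F)N1CCC(Oc2ccc(cc2)N2[C@H]([C@@H](C(C(F)(F)F)=N2)C)[CH2:5])CC1.[CH2:8]=[CH:6]C(OC)=O>>N1=C(C(F)(F)F)[C@@H](C)[C@@H](N1c1ccc(OC2CCN(c3c(F)ccc(Cl)c3)CC2)cc1)[CH2:5][CH2:8][CH:6]C(OC)=O`. The change drawn is an attack of a carbon radical on an alkene with an acceptor group.

The substrate carries a five-membered ring with two neighbouring nitrogens, one of them bearing an aryl group, and it has a trifluoromethyl group and a methyl group on two of the ring carbons. C5 is a methylene radical carbon attached to the ring carbon bonded to that aryl-bearing nitrogen. In the methyl acrylate, C8 is the methylene end of the alkene and C6 is the carbon bearing the ester group. One bond forms, C5-C8, and none breaks. C8-C6 falls to a single bond. In the product, C6 is the radical carbon, bonded to the ester group and to C8.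

Two questions open up about the transition state. How far apart are C5 and C8 there? And how long is C8-C6 there? The optimised transition state has a C5-C8 separation of 2.35 Å at the saddle point and C8-C6 measuring 1.35 Å in the transition structure. As a reference for the alkene bond, the calculation gives C8-C6 of length 1.32 Å at the start of the path. The finished bonds appear as C5-C8 measuring 1.54 Å at the product end of the path and C8-C6 measuring 1.48 Å at the product end.

That leaves the height of the climb and the energy of the step as a whole. For the energies, barriers start from the complex of both partners, in gas-phase free energy (298 K and 1 atm, low modes treated after Grimme). OrbMol v2 (a neural network potential) provided the structures and energies. The climb comes out as a barrier of 8.1 kcal/mol. For the step as a whole, the calculation shows a -22.9 kcal/mol reaction energy, from start to end of the path. The barrier counts from a single conformer and arrangement of the partners, and a lower one may exist. The potential stands in for ωB97M-V with def2-TZVPD.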